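`[H]/[N:4]=[NH+:2]\[CH-:1]O.N[CH:9]=O`

Two bonds have to be made here, C1-H9 and N4-C9, and one has to be given up: C9-H9 breaks. The partners are `[H]/[N:4]=[NH+:2]\[CH-:1]O` and `N[CH:9]=O`, and what comes out is `N[C:9](=O)[NH:4][NH:2][CH2:1]O`.

Read the drawings atom by atom. In the charged partner, C1 carries the hydroxyl group and a formal negative charge, its neighbour N2 carries the formal positive charge, and N2 is drawn with a double bond to N4. In the other partner, C9 is the carbonyl carbon, bonded to an amino group, to oxygen and to H9. In the product the former H9 sits on C1, and C9, still a carbonyl carbon, is bonded to N4. The chain C1, N2, N4 stays connected throughout, and the double bond between the two nitrogens is drawn as a single bond at the end. So the hydrogen travels from one carbon to another while its old carbon picks up a nitrogen. The reacting atoms C1, N2, N4, C9 and H9 close a ring of five atoms at the transition state.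

That leaves several things open. How high does the energy go? Where along the way does the transition state sit? Is there any resting place between the two ends? And at the top, how far has each of the three bonds come?

Two conventions are needed for what comes next. For the energies, barriers are counted from the complex of the two partners; unless something else is named they are given in electronic energy, in the gas phase, at B3LYP-D3(BJ)/def2-SVP. For the bonds, bond orders are Wiberg bond orders in the IAO basis.

On the question of a resting place, the path has a single stage.

Start at the reactant end and look at the hydrogen: how tightly does C9 hold H9 there, and how wide are the two gaps that must close? In the calculation, 2% into the stretch of the path in which the bonds change, the electronic energy at B3LYP-D3(BJ)/def2-SVP in the gas phase stands at 22.4 kcal/mol above the complex of the two partners; C1-H9 is 1.95 Å long (bond order 0.05), N4-C9 is 2.35 Å long (0.10), C9-H9 is 1.12 Å long (0.85).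

The next thing to watch is the same three distances at the top of the profile, with an eye on where H9 stands between its two carbons. There, 38% into that stretch the energy stands at 36.6 kcal/mol; C1-H9 is 1.52 Å long (bond order 0.36), N4-C9 is 2.04 Å long (0.39), C9-H9 is 1.32 Å long (0.55).

As for the location of this point, the transition state lies at 38% of the stretch of the path in which the bonds change, and judged by how far the bond changes have come, the transition state is early.

Which of the two new bonds has come further at the top? The computed bond orders say that at the transition state, C1-H9 and N4-C9 are about equally far along. And the bond being given up, set against the new bond to nitrogen? Here at the transition state, C9-H9 and N4-C9 are about equally far along.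

Now the height of the climb. The path just followed has a barrier of 36.6 kcal/mol in electronic energy above the complex of the two partners at B3LYP-D3(BJ)/def2-SVP in the gas phase. A second energy evaluation on the same geometries gives a barrier of 37.4 kcal/mol in electronic energy above the complex of the two partners at ωB97M-V/def2-TZVP//B3LYP-D3(BJ)/def2-SVP in the gas phase.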